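`c1coc([C@@:1]23[CH:2]=[CH:3][C@@H:7]([CH:9]=[CH:11]2)[CH2:6][CH2:4]3)c1>>c1coc(-[c:1]2[cH:2][cH:3][cH:7][cH:9][cH:11]2)c1.[CH2:6]=[CH2:4]`

`N#Cc1cccc([C@@:1]23[CH:2]=[CH:3][C@@H:7]([CH:9]=[CH:11]2)[CH2:6][CH2:4]3)c1>>N#Cc1cccc(-[c:1]2[cH:2][cH:3][cH:7][cH:9][cH:11]2)c1.[CH2:6]=[CH2:4]`

The pair shown is made of two reactions of a single class: from left to right as drawn, a retro-Diels-Alder loss of an alkene from a bicyclooctadiene to an arene each time.

The same core reacts in the 2-furyl member and in the 3-cyanophenyl member: on each left-hand side stands a single bicyclooctadiene whose bridgehead carbons, C1 and C7, are linked by three bridges of two carbons each, namely C2-C3, C9-C11 and C4-C6. Each right-hand side holds two molecules: the alkene made of C6 and C4, and the arene whose ring runs through C1, C2, C3, C7, C9 and C11. In both members, C1-C4 and C7-C6 are gone on the right-hand side, and no bond appears there between atoms that were unbonded on the left. C6-C4 rises to a double bond. C2-C3 and C9-C11, drawn double on the left, are arene ring bonds on the right, as are C1-C2, C1-C11, C3-C7 and C7-C9, drawn single on the left.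

The one group that is changed stands on C1, itself an atom whose bonds change, and it stands there on both sides: at a bridgehead on the left, at a carbon of the arene ring on the right. The 2-furyl member carries a furan ring on C1, bound through the ring carbon next to the oxygen. The 3-cyanophenyl member carries a phenyl ring on C1, with the cyano group on the ring carbon two bonds from the one attached to C1.

A reaction energy is, for both members, the difference between the separate, relaxed molecules of the two sides, left-hand side subtracted from right-hand side; what is compared throughout is the electronic reaction energy at B3LYP-D3(BJ)/def2-SVP; structures are not part of the comparison: reactants and products are the gas-phase ones in both media; lower means more negative or less positive, and a lower member is named only where the two differ by more than 1.0 kcal/mol.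

In the gas phase the reaction energy of the 2-furyl member is -8.6 kcal/mol and that of the 3-cyanophenyl member -6.8 kcal/mol; the two differ by 1.8 kcal/mol, with the 2-furyl member the lower.

The 2-furyl member has a reaction energy of -9.9 kcal/mol in a conductor-like polarizable continuum model of acetonitrile, the 3-cyanophenyl member one of -8.2 kcal/mol; the two differ by 1.7 kcal/mol, with the 2-furyl member the lower.

The difference, the 3-cyanophenyl member's reaction energy less the 2-furyl member's, is itself a reaction energy: that of a formal exchange, the 3-cyanophenyl member's reaction run forwards and the 2-furyl member's run backwards.

From the gas phase to the conductor-like model of acetonitrile, -1.3 kcal/mol is the shift of the 2-furyl member's reaction energy and -1.4 kcal/mol that of the 3-cyanophenyl member's; the difference was +1.8 kcal/mol and becomes +1.7 kcal/mol: a change of 0.1 kcal/mol.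

For this class the count runs over 62 pairs, which draw on 62 reactions: by size, reaction energies shift by 1.3 kcal/mol in the median and differences change by 0.2 kcal/mol; eight in ten differences change by no more than 0.5 kcal/mol; of 26 pairs with a lower member in the gas phase, that member is still the lower in the conductor-like model of acetonitrile in 22, the other one in none, and the call is too close in 4; this pair was itself counted.

Given a further pair from this class, the difference in the gas phase is kept as the estimate in the conductor-like model of acetonitrile, with 0.5 kcal/mol either way covering eight cases out of ten; of the 26 ranked pairs the ranking survives in 22; the 0.2 kcal/mol of a difference compares with 1.3 kcal/mol for a reaction energy on its own: at least double; the accuracy of the continuum model is not what these counts test.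

Carried over unchanged, this pair's difference would be off by 0.1 kcal/mol, within the 0.5 kcal/mol allowed; the 2-furyl member stays the lower member, in the gas phase and in the conductor-like model of acetonitrile.

How often such an estimate holds was counted on some computed cases of the class; for further cases it may hold less often.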